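`c1ccc([N-:6][N+:5]#[CH:1])cc1.COC(=O)OC[C:9]#[CH:3]>>COC(=O)OC[c:9]1[n:6](-c2ccccc2)[n:5][cH:1][cH:3]1`

`c1ccc([N-:6][N+:5]#[CH:1])cc1.FC(F)(F)C[C:9]#[CH:3]>>FC(F)(F)C[c:9]1[n:6](-c2ccccc2)[n:5][cH:1][cH:3]1`

Read from left to right, both reactions drawn here are of one class: each is a 1,3-dipolar cycloaddition of a nitrile imine to an alkyne.

The single change between the two structures lies on the alkyne: the methoxycarbonyloxy member carries a methoxycarbonyloxy group on the methylene carbon beside the triple bond, and the trifluoromethyl member carries a trifluoromethyl group on that same carbon. The other partner is one molecule in both reactions, a phenyl nitrile imine. In it, C1 bears one hydrogen and is triply bonded to N5, N5 carries a formal positive charge, and N6 carries a formal negative charge and the phenyl ring. Each alkyne is terminal: C3 bears one hydrogen and is triply bonded to C9, and C9 bears the methylene carbon. Two bonds form in each reaction, C1-C3 and N6-C9, and no bond breaks. C3-C9 and C1-N5, each a triple bond in its reactant, stand in the product as bonds of a new ring of five atoms, which runs C1, C3, C9, N6, N5. The changed group stands off the reacting atoms: the methylene carbon that holds it is bonded to C9, an atom that gains a bond, and so lies between the group and C9. Each product is a pyrazole with the phenyl ring on N6, one hydrogen each on C1 and C3, and the methylene carbon with its group on C9.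

Both media use one set of geometries, optimised in the gas phase; both members' barriers are counted from the separated molecules; electronic energy and the level B3LYP-D3(BJ)/def2-SVP apply to every barrier here; a gap is called only where it is larger than 1.0 kcal/mol.

The methoxycarbonyloxy member's barrier stands at 2.1 kcal/mol and the trifluoromethyl member's at 3.0 kcal/mol in the gas phase; at 0.9 kcal/mol apart the two are too close to call.

In a conductor-like polarizable continuum model of toluene one finds a barrier of 2.9 kcal/mol for the methoxycarbonyloxy member and of 4.1 kcal/mol for the trifluoromethyl member: the methoxycarbonyloxy member has the lower barrier, by 1.2 kcal/mol.

From the gas phase to the conductor-like model of toluene the methoxycarbonyloxy member's barrier moves by +0.8 kcal/mol and the trifluoromethyl member's by +1.1 kcal/mol; the gap between the two, counted as the trifluoromethyl member's barrier less the methoxycarbonyloxy member's, changes from +0.9 kcal/mol to +1.2 kcal/mol, by 0.3 kcal/mol.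

Among 35 counted pairs that 56 reactions of the class form, the same change of medium moves a barrier by 1.0 kcal/mol in the median and a pair's gap by 0.3 kcal/mol, sizes without sign; eight of ten gaps move by 0.5 kcal/mol or less; 20 of the pairs have a gap that is called in the gas phase: in the conductor-like model of toluene the order is kept in 17 of these, turned round in none and too close to call in 3; this pair is among those counted.

When a further pair of the class is taken up, the gap in the conductor-like model of toluene is estimated as the gap in the gas phase, plus or minus 0.5 kcal/mol in eight cases of ten; a barrier by itself moves by 1.0 kcal/mol in the median, at least twice as far as a gap (0.3 kcal/mol); none of these numbers says how accurate the continuum model is.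

Worked on this pair: a move of 0.3 kcal/mol, within the allowance of 0.5 kcal/mol; the order of the two is too close to call in the gas phase and called in the conductor-like model of toluene, with the methoxycarbonyloxy member the lower.

How often such an estimate holds was counted on some computed cases of the class; for further cases it may hold less often.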